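The imine `C/[N:6]=[CH:7]/CC(F)(F)F` has a methyl group on its nitrogen, N6, and on its carbon, C7, one hydrogen and a methylene group that bears the trifluoromethyl group. Its partner is methanol, `[CH3:3][OH:5]`: C3 carries three hydrogens, one of them H3, and the hydroxyl oxygen O5, whose own hydrogen is H5. With the reacting atoms labelled, the step is drawn as `[CH3:3][OH:5].C/[N:6]=[CH:7]/CC(F)(F)F>>[CH2:3]=[O:5].C[NH:6][CH2:7]CC(F)(F)F`. The step drawn here, read from left to right, is an uncatalysed transfer of two hydrogens from an alcohol to an imine.

Two molecules stand on the product side. One is formaldehyde, `[CH2:3]=[O:5]`, where C3 keeps two hydrogens and O5 has none. The other is the saturated amine `C[NH:6][CH2:7]CC(F)(F)F`. At the methanol carbon, H3-C3 breaks, and H3 passes to the imine carbon, where H3-C7 forms. At the oxygen, O5-H5 breaks, and H5 passes to the imine nitrogen, where H5-N6 forms. C3-O5 rises to a double bond, and C7-N6 drops to a single bond. In the amine, N6 carries the former H5, its methyl group and C7, while C7 carries N6, the methylene group and two hydrogens, the former H3 among them.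

Reaction energies are differences between the separate, relaxed molecules of the two sides; the energies are electronic, in the gas phase; the two levels differ in how the energy is computed, not in the structures: the geometries are those of B3LYP-D3(BJ)/def2-SVP. The reaction energy of this step is 0.8 kcal/mol at M06-2X/def2-TZVP, -0.4 kcal/mol at ωB97M-V/def2-TZVP: the reaction energy shifts by -1.2 kcal/mol; so the reaction energy changes sign with the level. Among the 168 steps counted for this class, the shift has its median at -1.2 kcal/mol; -1.6 kcal/mol to -0.9 kcal/mol holds eight of ten; among those counted, this step lies inside that span. For a further step of this class, the estimate of the reaction energy at ωB97M-V/def2-TZVP is the value at M06-2X/def2-TZVP less 1.2 kcal/mol, usually to within 0.4 kcal/mol (how far that span reaches from its median); the margin tells how well the one level can stand in for the other in this class, not how accurate either is. Worked on this step, 0.8 kcal/mol less 1.2 kcal/mol makes -0.4 kcal/mol: the value at ωB97M-V/def2-TZVP, to the tenth.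

How often such an estimate holds was counted on some computed cases of the class; for further cases it may hold less often.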